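`COc1ccc([C:1]2=[CH:4][C:9](=O)[C@@H:8]2OC)cc1`

Start from the bonds that have to be made and broken among C1, C4, C8 and C9, and read them off this reaction: `COc1ccc([C:1]2=[CH:4][C:9](=O)[C@@H:8]2OC)cc1>>COc1ccc(/[C:1]([CH:4]=[C:9]=O)=[CH:8]/OC)cc1`. As drawn, from left to right, this step is an electrocyclic ring opening of a cyclobutenone to a vinylketene.

Which bond do you look at to begin with? C9-C8 breaks, and it is the one bond on the list that is lost outright. What about the others? C9-C4 rises to a double bond, C1-C8 rises to a double bond, and C4-C1 drops to a single bond. Nothing joins atoms that were apart in the reactant.

Now read the reactant with those changes in mind. You have a four-membered ring, all carbon. Going round it you meet C1, C4, C9 and C8, and C8 is bonded back to C1. C1 and C4 share the double bond of the ring, and C9 is the carbonyl carbon.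

What sits on these atoms? C1 carries an aryl group, a benzene ring with a methoxy group para to the point of attachment. C4 carries a single hydrogen. C8 carries a hydrogen and a methoxy group of its own, and it is the one stereocentre of the molecule, drawn with a defined configuration. C9 bears nothing beyond its oxygen.

What is new in the product? The ring is gone, and the open chain ends in a ketene at C9, with C9 doubly bonded to both C4 and its oxygen. The new double bond between C1 and C8 has the methoxy group on C8 and the aryl group on C1 drawn on opposite sides, and C8 is no longer a stereocentre.

Counted from the reactant at its lowest located minimum: electronic energies, gas phase, geometries from B3LYP-D3(BJ)/def2-SVP throughout. -1.1 kcal/mol: by so much this step's barrier moves from B3LYP-D3(BJ)/def2-SVP, 33.5 kcal/mol, to B3LYP-D3(BJ)/def2-TZVP, 32.4 kcal/mol. The 578 steps of its class computed alike show -1.3 kcal/mol in the median for that change, eight of ten between -2.1 kcal/mol and -0.7 kcal/mol: this step lies inside that span. For a next step of this class computed alike: add the class's median to the barrier at B3LYP-D3(BJ)/def2-SVP and allow for 0.8 kcal/mol: so near the sum came to the barrier at B3LYP-D3(BJ)/def2-TZVP in eight of ten or more of these steps. For this step the sum is 32.2 kcal/mol and the barrier at B3LYP-D3(BJ)/def2-TZVP 32.4 kcal/mol: 0.2 kcal/mol apart, within the allowance.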